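The bonds to be made and broken are read from the drawn reaction: `CC(=O)c1ccc[n:4][c:1]1[N:6]=[N+:8]=[N-:9]>>CC(=O)c1ccc[n:4]2[c:1]1[n:6][n:8][n:9]2`. The step drawn here, read from left to right, is an azide-tetrazole ring closure.

One bond is new on the product side, N4-N9, and no bond between two atoms is gone. N4 is the ring nitrogen of the reactant, and N9 is the terminal nitrogen of its azide group. The reactant is a pyridine with two substituents on adjacent ring carbons: the azide group on C1, the carbon beside N4, and an acetyl group on the ring carbon at the other side of C1. The azide group is attached through N6 and runs as a chain of three nitrogens, N6, N8 and N9, drawn with a positive formal charge on N8 and a negative formal charge on N9. The product is an uncharged bicycle as drawn, in which a five-membered ring of four nitrogens and one carbon is fused to the six-membered pyridine ring. N4 and C1 are the two atoms shared by these rings, and N4, which bore no substituent in the reactant, now carries the new bond to N9. C1-N6, drawn as a single bond in the reactant, gains double-bond character as part of the new ring.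

A reaction energy here is the product side's energy less the reactant side's, taken between the reactant and the product, each at its lowest located minimum; throughout this class one molecule becomes another; geometries, harmonic frequencies and energies are all computed at B3LYP-D3(BJ)/def2-SVP in the gas phase; each species counts as an ideal gas at 1 atm, 298.15 K. For this step the calculation gives a reaction energy of -0.8 kcal/mol in electronic energy and of 1.0 kcal/mol in free energy: its correction is +1.8 kcal/mol. The entropy term alone comes to +1.5 kcal/mol: as many molecules leave as entered, and what changes is mostly vibration; the rest of the correction, +0.3 kcal/mol, is zero-point energy and thermal enthalpy. Taking every class together, over 14,077 computed steps in which one molecule becomes another, none larger than 26 non-hydrogen atoms, around a median of 0.0 kcal/mol, four in five of the corrections lie from -1.7 kcal/mol to +2.8 kcal/mol; so a step of no known class is estimated by its electronic reaction energy unchanged, with 2.8 kcal/mol as the margin. Within the class, over 401 counted steps, the correction has its median at +2.2 kcal/mol; +1.9 kcal/mol to +2.7 kcal/mol holds four of five; this step lies under that range. The finer rule puts the reaction energy in free energy of a further step of the class at its electronic reaction energy plus 2.2 kcal/mol, margin 0.5 kcal/mol, as far as that range reaches from the median; the margins told here describe the correction's spread, not the reaction energy's accuracy. On this step the coarser rule adds nothing: -0.8 kcal/mol against 1.0 kcal/mol computed, 1.8 kcal/mol apart, inside the coarser rule's margin of 2.8 kcal/mol. By the class's median, -0.8 kcal/mol plus 2.2 kcal/mol, the estimate for this step is 1.4 kcal/mol: a gap of 0.4 kcal/mol to the computed 1.0 kcal/mol, inside the class's margin of 0.5 kcal/mol; on this step the class's rule is the closer of the two; a step beyond the end of the class's range that lies nearer the median can still lie inside the class's margin, which is that range's longer side. With the geometries unchanged, a better level, ωB97M-V/def2-TZVP, gives this step an electronic reaction energy of -6.5 kcal/mol. In free energy that makes -4.7 kcal/mol, which is downhill, not uphill.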